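Notes to self on the ring opening of `CC(=O)[C:5]1=[C:3]([NH2:6])[CH2:1]1`. The atoms where the bonds change are C1, C3 and C5, and at the saddle point the reacting atoms form a ring of three atoms. With labels, the step is `CC(=O)[C:5]1=[C:3]([NH2:6])[CH2:1]1>>CC(=O)[C:5]([C-:3]=[NH2+:6])=[CH2:1]`.

Reading the reactant `CC(=O)[C:5]1=[C:3]([NH2:6])[CH2:1]1` as drawn: C1 is a methylene carbon bonded to both C3 and C5. C3 carries the amino nitrogen N6. C5 carries the acetyl group. C5 and C3 are joined by a double bond.

Reading the product `CC(=O)[C:5]([C-:3]=[NH2+:6])=[CH2:1]` as drawn: the chain is open. C1-C3 breaks. C1-C5 rises to a double bond, and C1 ends as a terminal methylene. C5-C3 drops to a single bond. C3-N6 rises to a double bond, with a formal negative charge on C3 and a formal positive charge on N6. The acetyl group stays on C5 and is drawn the same on both sides.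

So one bond breaks, none forms, and three others change their order as drawn.

What I want to keep from this entry is something else, though. The saddle point and the minima on both sides of it were optimised once, and every other level is a single point on those structures. Questions: how high is the climb at the level that found the geometries? What does the product cost against the reactant? How many kcal/mol does the barrier move when the level is swapped?

Convention before any energy: unless something else is named, an energy here is an electronic energy at B3LYP-D3(BJ)/def2-SVP in the gas phase, and a barrier is counted from the minimum at the reactant end of the path.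

At the geometry's own level the opening comes with a barrier of 37.1 kcal/mol in electronic energy above the minimum at the reactant end of the path at B3LYP-D3(BJ)/def2-SVP in the gas phase. The open-chain product comes with a reaction energy of 7.1 kcal/mol in electronic energy between the minima at the two ends of the path at B3LYP-D3(BJ)/def2-SVP in the gas phase.

Next, the closest relative by name. The single points yield a barrier of 37.5 kcal/mol in electronic energy above the minimum at the reactant end of the path at B3LYP/def2-SVP//B3LYP-D3(BJ)/def2-SVP in the gas phase. Against the starting level, going from B3LYP-D3(BJ)/def2-SVP to B3LYP/def2-SVP//B3LYP-D3(BJ)/def2-SVP, in electronic energy in the gas phase, moves the barrier, counted from the minimum at the reactant end of the path, by 0.4 kcal/mol, which counts as about the same. For the two ends of the path I note a reaction energy of 8.2 kcal/mol in electronic energy between the minima at the two ends of the path at B3LYP/def2-SVP//B3LYP-D3(BJ)/def2-SVP in the gas phase.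

Two levels remain. For the climb, one of them has a barrier of 41.3 kcal/mol in electronic energy above the minimum at the reactant end of the path at M06-2X/def2-TZVP//B3LYP-D3(BJ)/def2-SVP in the gas phase. As a shift, going from B3LYP-D3(BJ)/def2-SVP to M06-2X/def2-TZVP//B3LYP-D3(BJ)/def2-SVP, in electronic energy in the gas phase, raises the barrier, counted from the minimum at the reactant end of the path, by 4.2 kcal/mol. Its value for the product side is a reaction energy of 10.0 kcal/mol in electronic energy between the minima at the two ends of the path at M06-2X/def2-TZVP//B3LYP-D3(BJ)/def2-SVP in the gas phase.

For the remaining level, the same structures carry a barrier of 39.8 kcal/mol in electronic energy above the minimum at the reactant end of the path at ωB97M-V/def2-TZVP//B3LYP-D3(BJ)/def2-SVP in the gas phase. Here going from B3LYP-D3(BJ)/def2-SVP to ωB97M-V/def2-TZVP//B3LYP-D3(BJ)/def2-SVP, in electronic energy in the gas phase, raises the barrier, counted from the minimum at the reactant end of the path, by 2.7 kcal/mol. The product side closes the entry with a reaction energy of 5.8 kcal/mol in electronic energy between the minima at the two ends of the path at ωB97M-V/def2-TZVP//B3LYP-D3(BJ)/def2-SVP in the gas phase.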